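`C[C:2](=[CH2:1])[C:6](F)=[CH2:9].C[CH:3]=[O:7]`

Six atoms make up the ring in which the bonds change: C1, C2, C6 and C9 of the diene `[CH2:1]=[C:2](C)[C:6](=[CH2:9])F`, and C3 and O7 of the aldehyde `C[CH:3]=[O:7]`. In the diene, C2 bears a methyl group and C6 a fluorine, and both ends, C1 and C9, are methylene carbons. C1-C3 forms and C9-O7 forms, which closes the ring. C1-C2 drops to a single bond, C6-C9 drops to a single bond, and C3-O7 drops to a single bond, while C2-C6 rises to a double bond. The product `CC1=C(F)CO[C@H](C)C1` is a ring of five carbons and one oxygen that keeps one double bond, between the carbon with the methyl group and the carbon with the fluorine. The located transition state is the endo one.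

How high is this saddle point? The question has an answer only once a convention is fixed: which kind of energy, which level, which medium, and from where does the count start? In what follows, energies are given in electronic energy at ωB97M-V/def2-TZVP//B3LYP-D3(BJ)/def2-SVP in the gas phase, unless something else is named, and a barrier is counted from the separated molecules. On these terms the calculation finds a 28.9 kcal/mol barrier in electronic energy above the separated molecules at ωB97M-V/def2-TZVP//B3LYP-D3(BJ)/def2-SVP in the gas phase.

What does the starting point of the count do to the number? The two partners can meet in a complex ahead of the saddle point, and that complex is a zero of its own. From there the same saddle point shows a 30.5 kcal/mol barrier in electronic energy above the complex of the two partners at ωB97M-V/def2-TZVP//B3LYP-D3(BJ)/def2-SVP in the gas phase. At the level of the geometry optimisation, counted from the complex of the two partners the barrier in electronic energy at B3LYP-D3(BJ)/def2-SVP in the gas phase is 3.3 kcal/mol higher than counted from the separated molecules. One caution: in a basis of this size each partner borrows the other's basis functions once the two are close, which lowers the complex and the transition state by a few kcal/mol against the separated molecules (basis-set superposition).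

What do other levels make of the same geometries? Side by side, with the saddle point and the minima on both sides kept as optimised at B3LYP-D3(BJ)/def2-SVP, the barrier in electronic energy above the separated molecules in the gas phase comes to 23.1 kcal/mol at B3LYP-D3(BJ)/def2-SVP, 22.3 kcal/mol at B3LYP-D3(BJ)/6-31G(d), 28.0 kcal/mol at ωB97X-D/6-311+G(d,p), 26.2 kcal/mol at ωB97X-D/def2-SVP and 28.9 kcal/mol at ωB97M-V/def2-TZVP. Each entry can be read as a shift against the geometry's own level. With a change of basis set alone, set against B3LYP-D3(BJ)/def2-SVP, B3LYP-D3(BJ)/6-31G(d)//B3LYP-D3(BJ)/def2-SVP moves the barrier, counted from the separated molecules, by 0.8 kcal/mol, which counts as about the same, both in electronic energy in the gas phase. With a change of functional, set against B3LYP-D3(BJ)/def2-SVP, ωB97X-D/def2-SVP//B3LYP-D3(BJ)/def2-SVP raises the barrier, counted from the separated molecules, by 3.2 kcal/mol, both in electronic energy in the gas phase. For the third of these comparisons, set against B3LYP-D3(BJ)/def2-SVP, ωB97X-D/6-311+G(d,p)//B3LYP-D3(BJ)/def2-SVP raises the barrier, counted from the separated molecules, by 4.9 kcal/mol, both in electronic energy in the gas phase.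

What does a continuum around the molecules change? For the first toluene model, going from the gas phase to a conductor-like polarizable continuum model of toluene at B3LYP-D3(BJ)/def2-SVP, in electronic energy, moves the barrier, counted from the separated molecules, by 0.6 kcal/mol, which counts as about the same. For the second, going from the gas phase to the SMD (solvation model based on density) continuum model of toluene at B3LYP-D3(BJ)/def2-SVP, in electronic energy, moves the barrier, counted from the separated molecules, by 0.2 kcal/mol, which counts as about the same. For acetonitrile, going from the gas phase to the SMD (solvation model based on density) continuum model of acetonitrile at B3LYP-D3(BJ)/def2-SVP, in electronic energy, moves the barrier, counted from the separated molecules, by 0.3 kcal/mol, which counts as about the same.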